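I start with the drawing: `C1(=O)C[C@H](c2ccc(cc2)F)N(C([CH2:2][Cl:1])=O)[C@H]([C@@H]1C)c1ccc(cc1)Cl.OCC[S-:5]>>[CH2:2]([S:5]CCO)C(=O)N1[C@@H](c2ccc(cc2)Cl)[C@H](C)C(=O)C[C@@H]1c1ccc(F)cc1.[Cl-:1]`

The forecaster reasoned that S5 would attack C2 from the back in one concerted step. Chloride should leave in that same step.

The step is a displacement of chloride from a chloroacetamide by a thiolate.

Now I read the structures for myself. C2 is a methylene carbon bonded to Cl1 and to the amide carbonyl carbon. The amide nitrogen is part of a ring of six atoms. That ring also carries a ketone, a methyl group, a fluorophenyl group and a chlorophenyl group. S5 bears the negative charge. Two carbons separate S5 from the hydroxyl oxygen. C2-S5 forms and C2-Cl1 breaks. The chlorine on the aryl ring stays untouched.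

Back to the forecast. The forecaster argued that the amide carbonyl next to C2 should help considerably. It reasoned that the carbonyl's antibonding orbital would mix with the breaking bond. It thought the carbonyl's dipole would ease the negative charge spreading over S5, C2 and Cl1. Sulfur should be a soft, polarisable nucleophile. Chloride should be a reasonable leaving group. The forecaster assumed that contacts around the thiolate would be partly given up for the attack from the back. That loss should add somewhat to the barrier. The forecaster judged that the step would release energy overall. The transition state should then be early to central. C2-Cl1 should be stretched somewhat beyond its normal length. C2-S5 should remain long. The forecaster guessed one figure for the barrier and one for each bond.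

I take these one at a time. For the numbers, values are gas-phase free energy (Grimme's treatment of low modes, 298 K, 1 atm), counted from the complex of both partners, if nothing else is said. Both energies and geometries stem from a neural network potential named OrbMol v2.

How high is the step? The calculation arrives at a 5.0 kcal/mol barrier. The blind guess of 7.0 kcal/mol for the barrier turned out 2.0 kcal/mol too high. One starting conformer lies behind the barrier.

On to the geometry. Bond orders (Wiberg) and charges stem from GFN2-xTB. The arrangement around C2 shows an angle S5-C2-Cl1 of 176° at the transition state.

Now the breaking bond. I write down C2-Cl1 at 1.83 Å at the reactant end of the path. Beside it I set C2-Cl1 at 2.16 Å at the saddle point. The forecast of 2.20 Å for C2-Cl1 was 0.04 Å too long. For this bond I also note a C2-Cl1 bond order of 0.51.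

Now the forming bond. I note a C2-S5 bond order of 0.35. As a reference I take C2-S5 at 1.82 Å in the path's last minimum. The figure I want is C2-S5 at 2.53 Å in the transition state. The guess of 2.55 Å for C2-S5 came out 0.02 Å too long. The potential was trained to match ωB97M-V in def2-TZVPD.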